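`C[C:7]#[N+:1][N-:8]c1ccccc1.COC(=O)[C:9]#[N:3]`

A methyl group sits on C7 of the nitrile imine `C[C:7]#[N+:1][N-:8]c1ccccc1`, and a phenyl group sits on N8. N1 stands between C7 and N8; it carries the formal positive charge and N8 the formal negative charge. C7 is triply bonded to N1 and N1 is singly bonded to N8, so the three atoms form a chain with a substituent at each end. The partner `COC(=O)[C:9]#[N:3]` carries a methyl ester group on C9, and C9 is triply bonded to N3, which bears no other group. The step as drawn is `C[C:7]#[N+:1][N-:8]c1ccccc1.COC(=O)[C:9]#[N:3]>>COC(=O)[c:9]1[n:8](-c2ccccc2)[n:1][c:7](C)[n:3]1`. The step drawn here, read from left to right, is a 1,3-dipolar cycloaddition of a nitrile imine to a cyano group. Read across the arrow, the labels show that two bonds form: C7-N3 and N8-C9. C7 thus takes on the nitrogen end of the cyano group, and N8 takes on its carbon end, the one that bears the ester group. The drawn product `COC(=O)[c:9]1[n:3][c:7](C)[n:1][n:8]1-c1ccccc1` has a five-membered ring of three nitrogen atoms and two carbon atoms. In that ring the methyl group stands on C7, the phenyl group on N8 and the ester group on C9. C7-N1 and N3-C9 are drawn triple on the reactant side and as ring bonds on the product side. Three matters stay open: where the transition state lies on the path, how high it stands, and how far the forming bonds have come there. Unless something else is named, barriers are counted from the complex of the two partners and given in electronic energy, in the gas phase, at B3LYP-D3(BJ)/def2-SVP. Bond orders are Wiberg bond orders in the IAO basis. The atoms to look at are C7 and N3, then N8 and C9. 24% of the way along the stretch of the path in which the bonds change, the electronic energy at B3LYP-D3(BJ)/def2-SVP in the gas phase lies 8.9 kcal/mol above the complex of the two partners; C7-N3 measures 2.16 Å (bond order 0.23), N8-C9 measures 2.33 Å (0.17). Where does the transition state lie? The transition state comes at 28% of the stretch of the path in which the bonds change. How high does it stand? The calculation gives a barrier that comes to 9.0 kcal/mol above the complex of the two partners, in electronic energy at B3LYP-D3(BJ)/def2-SVP in the gas phase, with a barrier that comes to 10.8 kcal/mol above the complex of the two partners, in electronic energy at ωB97M-V/def2-TZVP//B3LYP-D3(BJ)/def2-SVP in the gas phase beside it. How far have the two forming bonds come at the transition state? At the transition state the two forming bonds stand, on average, at 18% of their change in bond order; under 40% counts as early and over 60% as late, so it is early; the per cent of the stretch measures something else, the place on the way. The path has a single stage. The methyl group stands on C7; the phenyl and ester groups stand on N8 and C9, the atoms of the other forming bond. What lengths and bond orders do C7-N3 and N8-C9 reach near the close of the stretch? 99% of the way along the stretch of the path in which the bonds change, the electronic energy at B3LYP-D3(BJ)/def2-SVP in the gas phase lies 56.6 kcal/mol below the complex of the two partners; C7-N3 measures 1.39 Å (bond order 1.23), N8-C9 measures 1.43 Å (1.17). From the point at 99% of that stretch the energy has 13.8 kcal/mol yet to fall to the minimum at the product end of the path. The step has a reaction energy of -70.4 kcal/mol between the minima at the two ends of the path, in electronic energy at B3LYP-D3(BJ)/def2-SVP in the gas phase.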